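`COC[N:9]=[N+:2]=[N-:1].CC(=O)[C:5](C)=[CH2:4]>>COC[N:9]1[N:2]=[N:1][CH2:4][C@:5]1(C)C(C)=O`

`C[N:9]=[N+:2]=[N-:1].CC(=O)[C:5](C)=[CH2:4]>>CC(=O)[C@@:5]1(C)[N:9](C)[N:2]=[N:1][CH2:4]1`

One class holds both reactions shown: taken from left to right as drawn, either one is a 1,3-dipolar cycloaddition of an azide to an alkene.

The methoxymethyl member and the methyl member share one alkene on the left-hand side: C4 is a terminal methylene carbon, double-bonded to C5, and C5 carries a methyl group and an acetyl group. Beside the alkene stands an azide in each case, a chain of three nitrogen atoms in which N9 bears the substituent, N2 is the middle atom with a formal positive charge, and N1 is the end atom with a formal negative charge. Each right-hand side is one neutral molecule with a five-membered ring, whose ring atoms are N9, N2, N1, C4 and C5. Two bonds stand there that the left-hand side lacks: N9-C5 and N1-C4. N9-N2 drops to a single bond, and C5-C4 drops to a single bond. The one changed group is the substituent on N9: a methoxymethyl group in the methoxymethyl member, a methyl group in the methyl member. On the left-hand side it sits on the azide atom N9, on the right-hand side on the ring atom N9, and N9 is an atom whose bonds change.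

What is compared throughout is the electronic reaction energy in the gas phase; one definition serves both members: right-hand side less left-hand side, taken between the separate, relaxed molecules of the two sides; lower means more negative or less positive, and a lower member is named only where the two differ by more than 1.0 kcal/mol; the structures of reactants and products were optimised once, at B3LYP-D3(BJ)/def2-SVP, and both levels use them. At B3LYP/def2-SVP the reaction energy of the methoxymethyl member is -18.7 kcal/mol and that of the methyl member -18.7 kcal/mol: to the tenth the two values agree, too close to call. The methoxymethyl member has a reaction energy of -27.7 kcal/mol at B3LYP-D3(BJ)/def2-SVP, the methyl member one of -26.4 kcal/mol: the methoxymethyl member is lower in reaction energy by 1.3 kcal/mol. The methyl member's reaction energy less the methoxymethyl member's equals the energy of an exchange on paper, in which the methyl member's reaction runs forwards and the methoxymethyl member's backwards. As the level changes, the methoxymethyl member's reaction energy shifts by -9.0 kcal/mol, the methyl member's by -7.7 kcal/mol; that takes the difference from 0.0 kcal/mol to +1.3 kcal/mol: a change of 1.3 kcal/mol. The count for this class covers 837 pairs built from 758 reactions: this change of level shifts a reaction energy by 7.1 kcal/mol and the difference within a pair by 0.6 kcal/mol, median sizes; in eight pairs out of ten the difference changes by at most 1.2 kcal/mol; ranking is possible at B3LYP/def2-SVP for 578 pairs: at B3LYP-D3(BJ)/def2-SVP the ranking comes out the same in 501, opposite in none, too close to call in 77; this pair was itself counted for the class. For a pair of the class that was not counted, the difference at B3LYP/def2-SVP serves as the estimate at B3LYP-D3(BJ)/def2-SVP, to within 1.2 kcal/mol eight times out of ten; of the 578 ranked pairs the ranking survives in 501; single reaction energies are shifted at least twice as much, 7.1 kcal/mol against 0.6 kcal/mol in the median; whether either level is right in itself, these counts do not say. This pair's own difference changes by 1.3 kcal/mol between the two settings, outside the rule's 1.2 kcal/mol; no ranking can be given at B3LYP/def2-SVP; at B3LYP-D3(BJ)/def2-SVP the methoxymethyl member is the lower.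

How often such an estimate holds was counted on some computed cases of the class; for further cases it may hold less often.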